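Notes to self on this one. Start with the dipole, `C[N+:7](=[CH2:4])[N-:8]C(=O)C(F)(F)F`: C4 is a bare methylene end, N7 in the middle carries a methyl group, and N8 at the other end carries the trifluoroacetyl group. As drawn, N7 has the formal plus and N8 the formal minus. The partner is `CC/[CH:5]=[CH:2]/C`, a trans alkene. C5 carries an ethyl group and C2 carries a methyl group, and those two alkyl groups are the one thing telling the alkene carbons apart.

There are two ways to line the partners up. In `C[N+:7](=[CH2:4])[N-:8]C(=O)C(F)(F)F.CC/[CH:5]=[CH:2]/C>>CC[C@@H:5]1[N:8](C(=O)C(F)(F)F)[N:7](C)[CH2:4][C@H:2]1C`, C4 bonds to C2 and N8 bonds to C5, with the methyl-bearing carbon at carbon. In `C[N+:7](=[CH2:4])[N-:8]C(=O)C(F)(F)F.CC/[CH:5]=[CH:2]/C>>CC[C@@H:5]1[CH2:4][N:7](C)[N:8](C(=O)C(F)(F)F)[C@H:2]1C`, C4 bonds to C5 and N8 bonds to C2, with the methyl-bearing carbon at nitrogen. Either way two bonds form, C4-N7 drops to a single bond and the alkene bond C2-C5 drops to a single bond. The product of the first placement, `CC[C@H]1[C@H](C)CN(C)N1C(=O)C(F)(F)F`, has a five-membered ring, and so does the product of the second, `CC[C@@H]1CN(C)N(C(=O)C(F)(F)F)[C@H]1C`. Each placement comes in two shapes, endo and exo, with the methyl group as the reference. Within a placement the bonds are the same and the shape is what tells the paths apart, which makes four paths to follow.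

From the structures alone, one would expect the two alkene carbons to behave almost alike in electronic terms. The forecaster reasoned that the way the alkyl groups sit around the two ends of the dipole should decide between the placements. It reasoned that the ethyl group on C5 should go to the methylene end C4 and stay clear of the trifluoroacetyl group on N8. The forecaster expected that the paths with the methyl-bearing carbon at nitrogen would have lower barriers than their counterparts. The forecaster argued that the alkyl groups would gain nothing from the endo shape, and it expected that exo would give the lower barrier in both placements. The forecaster expected that the exo methyl-bearing carbon at nitrogen path would have the lowest barrier and the endo methyl-bearing carbon at carbon path the highest.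

The setting, unless another is named: electronic energy, ωB97M-V/def2-TZVP//B3LYP-D3(BJ)/def2-SVP, the gas phase, with a barrier measured from the separated molecules. The blind forecast that the barriers would rise in the order the exo methyl-bearing carbon at nitrogen path, the exo methyl-bearing carbon at carbon path, the endo methyl-bearing carbon at nitrogen path and the endo methyl-bearing carbon at carbon path does not hold: in rising order of the barrier in electronic energy above the separated molecules at ωB97M-V/def2-TZVP//B3LYP-D3(BJ)/def2-SVP in the gas phase: the exo methyl-bearing carbon at nitrogen path, 11.0 kcal/mol, and the endo methyl-bearing carbon at carbon path, 11.4 kcal/mol, about the same; the endo methyl-bearing carbon at nitrogen path, 12.6 kcal/mol, and the exo methyl-bearing carbon at carbon path, 12.8 kcal/mol, about the same.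

Now each path up to its saddle point. Bond orders are Wiberg bond orders in the IAO basis and charges are IAO charges, at B3LYP-D3(BJ)/def2-SVP. Start with the new bonds in the carbon-at-carbon placement. C4-C2 has made 41% of its change in bond order at the transition state of the endo methyl-bearing carbon at carbon path, and N8-C5 has made 24% of its change in bond order. C4-C2 is further along than N8-C5 at the transition state of the endo methyl-bearing carbon at carbon path. Its exo partner comes next: C4-C2 has made 38% of its change in bond order at the transition state of the exo methyl-bearing carbon at carbon path, and N8-C5 has made 25% of its change in bond order. Over in the other placement, C4-C5 has made 38% of its change in bond order at the transition state of the endo methyl-bearing carbon at nitrogen path, and N8-C2 has made 24% of its change in bond order. Then the exo shape there: C4-C5 has made 41% of its change in bond order at the transition state of the exo methyl-bearing carbon at nitrogen path, and N8-C2 has made 23% of its change in bond order. At the transition state of the exo methyl-bearing carbon at nitrogen path, N8-C2 is less advanced than C4-C5. The transition state is early in all four paths.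

Charges next, for two of the paths. The calculation has a charge of -0.33 e on N8 at the transition state of the exo methyl-bearing carbon at nitrogen path and a charge of -0.12 e on C4. Beside these stand a charge of -0.33 e on N8 at the transition state of the endo methyl-bearing carbon at carbon path and a charge of -0.13 e on C4.

Now the comparison between paths. The exo methyl-bearing carbon at nitrogen path and the endo methyl-bearing carbon at carbon path lie too close to name a winner. In numbers, the barrier in electronic energy above the separated molecules at ωB97M-V/def2-TZVP//B3LYP-D3(BJ)/def2-SVP in the gas phase of the endo methyl-bearing carbon at carbon path and that of the exo methyl-bearing carbon at nitrogen path lie 0.4 kcal/mol apart, which counts as about the same. Against the endo shape of its own placement, the barrier in electronic energy above the separated molecules at ωB97M-V/def2-TZVP//B3LYP-D3(BJ)/def2-SVP in the gas phase of the exo methyl-bearing carbon at nitrogen path lies 1.6 kcal/mol below that of the endo methyl-bearing carbon at nitrogen path. Against the other exo path, the barrier in electronic energy above the separated molecules at ωB97M-V/def2-TZVP//B3LYP-D3(BJ)/def2-SVP in the gas phase of the exo methyl-bearing carbon at nitrogen path lies 1.8 kcal/mol below that of the exo methyl-bearing carbon at carbon path. The series as a whole has a range of 1.8 kcal/mol between the lowest and the highest value of the barrier in electronic energy above the separated molecules at ωB97M-V/def2-TZVP//B3LYP-D3(BJ)/def2-SVP in the gas phase in the series.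

One more pair of numbers is worth keeping. The calculation also has a barrier of 4.2 kcal/mol in electronic energy above the separated molecules at B3LYP-D3(BJ)/def2-SVP in the gas phase on the exo methyl-bearing carbon at nitrogen path. Beside it stands a barrier of 4.5 kcal/mol in electronic energy above the separated molecules at B3LYP-D3(BJ)/def2-SVP in the gas phase on the endo methyl-bearing carbon at carbon path.

As for the four products, in rising order of the reaction energy in electronic energy between the separate, relaxed molecules of the two sides at ωB97M-V/def2-TZVP//B3LYP-D3(BJ)/def2-SVP in the gas phase: the endo methyl-bearing carbon at carbon path, -48.3 kcal/mol, and the endo methyl-bearing carbon at nitrogen path, -48.3 kcal/mol, and the exo methyl-bearing carbon at carbon path, -48.3 kcal/mol, and the exo methyl-bearing carbon at nitrogen path, -48.3 kcal/mol, about the same.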